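What did the forecaster have? It had the two structures, the bonds that change, the level and the medium. It had no number of the calculation: no energy, no length, no bond order. I start where it started, with the drawings.

Partner A is `C=C[NH:6][CH3:7]`, which bears C7, N6, H7 and H6, and partner B is `[O:4]=[CH:5]O`, which bears O4 and C5. In partner B, C5 carries a hydroxyl group and a double bond to O4. In partner A, N6 carries H6, a vinyl group and the methyl carbon C7, and C7 bears H7. Now the changes. H7 leaves C7 and lands on O4. H6 leaves N6 and lands on C5. Two bonds form and two break. C7-N6 rises to a double bond, and C5-O4 drops to a single bond. The vinyl group and the hydroxyl group keep their bonds as drawn. The reacting atoms C5, O4, H7, C7, N6 and H6 form a ring of six atoms at the transition state.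

The forecaster reasoned from that ring. It pictured one hydrogen moving as a hydride-like particle. It pictured the other moving as a proton. The forecaster thought the hydroxyl group on C5 would make this reduction cost more than that of a simple aldehyde. It concluded that the products should lie above the separated reactants. The forecaster guessed a value for the barrier from the hydride-type transfer through a cycle. An endothermic direction should push the transition state toward the products. The forecaster expected a late transition state with the breaking bonds quite stretched. H7-C7 should be stretched more than H6-N6. The forecaster argued that a proton transfer between heteroatoms would be softer, but it was mistaken to see one here: H6 moves from nitrogen to carbon, and H7 from carbon to oxygen. It guessed a length for each of the two breaking bonds.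

I leave the forecast there and turn to the calculation. The level is ωB97M-V/def2-TZVP//B3LYP-D3(BJ)/def2-SVP in the gas phase and the energies are given in electronic energy, unless something else is named; a barrier is counted from the separated molecules. I begin with the two ends of the reaction, where the calculation has a 26.8 kcal/mol reaction energy in electronic energy between the separate, relaxed molecules of the two sides at ωB97M-V/def2-TZVP//B3LYP-D3(BJ)/def2-SVP in the gas phase.

Next I pair the frontier orbitals of the two partners. The gap from the HOMO of partner A to the LUMO of partner B at B3LYP-D3(BJ)/def2-SVP, 5.2 eV, is smaller than the gap from the HOMO of partner B to the LUMO of partner A at B3LYP-D3(BJ)/def2-SVP, 9.0 eV.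

What does it cost to reach the saddle point? I split the climb into distortion and interaction. The 64.9 kcal/mol of electronic energy to distort partner A, the 28.4 kcal/mol of electronic energy to distort partner B and the electronic interaction energy of -28.0 kcal/mol between them add up to the barrier of 65.3 kcal/mol in electronic energy above the separated molecules at B3LYP-D3(BJ)/def2-SVP in the gas phase.

Now the barrier at all three levels. On the geometries optimised at B3LYP-D3(BJ)/def2-SVP, the saddle point's and those of the minima on both sides, the barrier in electronic energy above the separated molecules in the gas phase comes to 65.3 kcal/mol at B3LYP-D3(BJ)/def2-SVP, 73.3 kcal/mol at M06-2X/def2-TZVP and 74.9 kcal/mol at ωB97M-V/def2-TZVP. The blind forecast of 37.0 kcal/mol for the barrier in electronic energy above the separated molecules at ωB97M-V/def2-TZVP//B3LYP-D3(BJ)/def2-SVP in the gas phase was 37.9 kcal/mol too low.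

I go to the geometry, and to the nitrogen end of the ring. The path opens with H6-N6 at 1.01 Å at the reactant end of the path, and the saddle point has H6-N6 at 1.28 Å at the transition state. The forecast of 1.20 Å for H6-N6 was 0.08 Å too short, which counts as a hit.

The carbon end comes next. Here I read H7-C7 at 1.11 Å at the reactant end of the path, then H7-C7 at 1.46 Å at the transition state. The forecast of 1.38 Å for H7-C7 was 0.08 Å too short, which counts as a hit.

The two new bonds to hydrogen stand at C5-H6 at 1.34 Å and O4-H7 at 1.14 Å. At the close of the path I find C5-H6 at 1.11 Å at the product end of the path and O4-H7 at 0.97 Å.

Lengths are one measure, and bond orders are another. The bond orders are of Wiberg's kind, in the IAO basis and the charges are IAO charges, at B3LYP-D3(BJ)/def2-SVP. The bond order of C5-H6 at the transition state, 0.45, is smaller than that of O4-H7, 0.54. The bond order of H6-N6 at the transition state, 0.47, is larger than that of H7-C7, 0.35. The two bonds of the heavy atoms show a C7-N6 bond order of 1.34 at the transition state and a C5-O4 bond order of 1.26. Charge crosses the ring as well: partner A has given up 0.25 e of charge at the transition state, and partner B has taken up 0.25 e of charge at the transition state.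

How far has the step come at the saddle point? H7-C7 stands at 63% of its change in bond order at the transition state, and H6-N6 stands at 48% of its change in bond order. At the transition state, H7-C7 is further along than H6-N6. The four forming and breaking bonds have made 55% of their change in bond order on average at the transition state. Along the path the bonds change in one stage. The blind forecast that the transition state would be late does not hold: the transition state is central.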